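How high is the barrier for this one step, and how far apart are the two reacting carbons at the transition state? Here it is as drawn, with labels on the atoms that matter: `c1([c:1]c(ccc1O)-c1ccccc1)N(C(c1ccccn1)=O)C[CH:9]=[CH2:8]>>[CH:9]1CN(c2[c:1](c(ccc2O)-c2ccccc2)[CH2:8]1)C(c1ncccc1)=O`

The step is a closure of a six-membered ring by an aryl radical at an allyl group.

Left side first. C1 is a carbon of the substituted aryl ring; it carries no hydrogen and holds the unpaired electron. One ring neighbour of C1 bears the phenyl group, and the other bears the amide nitrogen. The hydroxyl group sits on the next ring carbon beyond that nitrogen-bearing one. The nitrogen also carries a carbonyl group bonded to a pyridine ring, and the allyl group, whose double bond joins C9 to the terminal methylene carbon C8.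

Right side: C8 and C1 are bonded, and the unpaired electron sits on C9. So one bond forms, C8-C1, and C8-C9 becomes single.

Two questions about the saddle point. How long is C8-C1 there? And how does C8-C9 there compare with the same bond in the reactant?

In the reactant, the alkene has C8-C9 of length 1.32 Å at the reactant end. The optimised transition state has a C8-C1 distance of 2.34 Å at the transition state and a C8-C9 distance of 1.34 Å in the transition state. The closed ring has C8-C1 of length 1.51 Å in the path's last minimum and a C8-C9 distance of 1.49 Å in the path's last minimum.

Now the energies. Note for later: counting starts at the minimum at the start of the path, in gas-phase free energy (Grimme's treatment of low modes, at 298 K and 1 atm). OrbMol v2 (a neural network potential) provided both energies and geometries.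

How high is the climb? The computation finds a barrier of 4.1 kcal/mol. The path was followed from one initial conformer.

And where does the step finish? The computed step has a reaction energy of -37.3 kcal/mol between the two end minima. The potential imitates ωB97M-V/def2-TZVPD.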